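Student: How high is the barrier for this ring closure, and what does the transition state look like, if all one has at the start is the two drawn molecules?

Begin with what the forecaster could see, and what was hidden. It had the two structures, the list of bonds that change, the level and the medium. It had no energy, no length and no bond order from the calculation. The names come next: partner A is `[CH2:6]=[N+:7]([O-:4])CC(=O)OC`, which bears O4, C6 and N7, and partner B is `[CH2:3]=[CH:9]C(N)=O`, which bears C3 and C9. As drawn, O4, N7 and C6 stand in a row in partner A, with a formal negative charge on O4 and a formal positive charge on N7. C9 and C3 are the two carbons of the double bond in partner B, and C9 carries the amide group. C6-C9 forms and O4-C3 forms, so a five-membered ring closes, as the product `COC(=O)CN1C[C@H](C(N)=O)CO1` shows.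

Now the reasoning from the structures alone. The forecaster reasoned that the methylene end of the three-atom unit would be open and reactive. It thought that the ester group on the nitrogen side chain would pull only weakly on that unit. The forecaster judged that the leading orbital contact would run from the filled frontier orbital of the three-atom unit into the empty one of the amide-bearing alkene. The forecaster argued that the amide group would come close to the substituent on nitrogen, so a middling barrier from the complex was expected. The carbon-carbon contact was expected to be the stronger orbital interaction, so its distance should be the shorter of the two at the saddle point. The oxygen-carbon contact was expected to develop afterwards and to stay longer. Both distances should remain above their final values, so the forecaster concluded that the transition state would be early.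

Then the calculation, starting with geometry. The reacting atoms form a ring of five atoms at the saddle point, and the path has a single stage. For the carbon-carbon contact the optimised saddle point has a C6-C9 distance of 2.24 Å at the transition state. The forecast of 2.20 Å for C6-C9 came out 0.04 Å too short, which counts as a hit. The oxygen end comes next, with an O4-C3 distance of 1.98 Å. On that distance, the forecast of 2.40 Å for O4-C3 came out 0.42 Å too long.

How far have the bonds come? A word on definitions is needed here: charges are IAO charges and bond orders are Wiberg bond orders in the IAO basis, at B3LYP-D3(BJ)/def2-SVP. By that measure, C6-C9 has covered 35% of the way to its product bond order at the transition state, and O4-C3 has covered 44% of the way to its product bond order. The guess that the oxygen-carbon contact would develop later and stay longer than the carbon-carbon contact does not hold. Across the pair, the two forming bonds have made 39% of their change in bond order on average. As for the position of the saddle point along the path, the blind forecast that the transition state would be early holds: the transition state is early.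

Your question about the height remains, and it needs a convention: what follows is electronic energy at PBE0-D3(BJ)/def2-TZVP on geometries from B3LYP-D3(BJ)/def2-SVP in the gas phase wherever nothing else is named, with each barrier counted from the complex of the two partners. The choice of functional matters for the answer, and a look at one other level is useful. One of the other functionals yields a barrier of 13.3 kcal/mol in electronic energy above the complex of the two partners at M06-2X/6-311+G(d,p)//B3LYP-D3(BJ)/def2-SVP in the gas phase. At the reference level the climb comes out as a barrier of 8.9 kcal/mol in electronic energy above the complex of the two partners at PBE0-D3(BJ)/def2-TZVP//B3LYP-D3(BJ)/def2-SVP in the gas phase. The blind forecast of 14.0 kcal/mol for the barrier in electronic energy above the complex of the two partners at PBE0-D3(BJ)/def2-TZVP//B3LYP-D3(BJ)/def2-SVP in the gas phase came out 5.1 kcal/mol too high.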